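The forecaster had the drawn structures, the list of bonds that change, and the method to be used. It had no energy, no length and no bond order from the calculation. Everything it said had to come from looking at the two molecules.

What can be read off the drawings is this: partner A is `[H]/N=[C:5](\N)[CH:3]=O`, which bears C3 and C5, and partner B is `[CH2:9]=[CH:2]C`, which bears C2 and C9. In partner A the amidine carbon C5 carries two nitrogens and is joined directly to the formyl carbon C3. In partner B the carbon C2 bears the methyl group and C9 is the terminal methylene end. In the product the two alkene carbons sit between C5 and C3. So C2-C5 forms, C9-C3 forms, C5-C3 breaks, and C2-C9 drops to a single bond. The whole step reads `[H]/N=[C:5](\N)[CH:3]=O.C[CH:2]=[CH2:9]>>[H]/N=[C:5](\N)[C@@H:2](C)[CH2:9][CH:3]=O`. The reacting atoms form a ring of four atoms at the transition state.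

The forecaster reasoned that a closed array of only four atoms should be a poor arrangement for a thermal step done in one go. It therefore expected a highly distorted saddle point and a costly climb. The forecaster thought that the two nitrogens on C5 could spread out whatever charge builds up there as the bond to C3 stretches, and that this should soften the cost somewhat. For the geometry, the forecaster pictured the new bond from C2 to C5 as still long at the saddle point. It expected the bond between C5 and C3 to be already stretched a good way by then. The forecaster judged that a cleavage so advanced beside new bonds only partly made should put the saddle point in the middle of the path.

Now to the optimised structure, starting with the bond from the methyl-bearing carbon to the amidine carbon. The saddle point has C2-C5 at 2.28 Å at the transition state, to be set beside C2-C5 at 1.53 Å at the product end of the path. The blind forecast of 2.25 Å for C2-C5 at the transition state is 0.03 Å shorter than the calculated value and counts as a hit.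

Next comes the bond that has to go. In the starting complex the geometry shows C5-C3 at 1.51 Å at the reactant end of the path, and at the top of the path it shows C5-C3 at 1.84 Å at the transition state. On this distance, the forecast of 2.05 Å for C5-C3 is 0.21 Å longer than the calculated value.

The third bond of the ring joins the methylene end to the formyl carbon, and here C9-C3 at the transition state, 1.63 Å, is shorter than C2-C5, 2.28 Å.

Lengths are one way to look at it, bond orders another, and a word on terms is needed: by bond order is meant the Wiberg bond order in the IAO basis, by charge the IAO charge, at B3LYP-D3(BJ)/def2-SVP. Counted that way, C9-C3 has covered 75% of the way to its product bond order at the transition state, while C2-C5 has covered 24% of the way to its product bond order. For the bond being given up, C5-C3 has covered 42% of the way to its product bond order. The calculation also reports that on average the three forming and breaking bonds stand at 47% of their change in bond order. As to where the saddle point lies on the path, the blind forecast that the transition state would be central holds: the saddle point is central.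

What remains is the cost. The convention is as follows: energies are given in electronic energy at ωB97M-V/def2-TZVP//B3LYP-D3(BJ)/def2-SVP in the gas phase, unless something else is named, and a barrier is counted from the complex of the two partners. The overall change is a reaction energy in electronic energy between the minima at the two ends of the path at ωB97M-V/def2-TZVP//B3LYP-D3(BJ)/def2-SVP in the gas phase that comes to -24.5 kcal/mol. To get over the top, the pair of molecules faces a barrier of 58.7 kcal/mol in electronic energy above the complex of the two partners at ωB97M-V/def2-TZVP//B3LYP-D3(BJ)/def2-SVP in the gas phase. The blind forecast of 48.0 kcal/mol for the barrier in electronic energy above the complex of the two partners at ωB97M-V/def2-TZVP//B3LYP-D3(BJ)/def2-SVP in the gas phase lies 10.7 kcal/mol under the calculated value.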